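`COC(=O)[C:11]1=[C:7](OC(F)(F)F)[C@@H:6]2[CH:9]=[CH:10][C@H:4]1[CH2:5][CH2:3]2`

Let us start with what is on the board. The molecule has two bridgehead carbons, C4 and C6, and three two-carbon bridges run between them. One bridge is C11 and C7, joined by a double bond as drawn: C11 stands next to C4 and carries the ester group, and C7 stands next to C6 and carries the trifluoromethoxy group. The second bridge is C10 and C9, also joined by a double bond as drawn and with no substituent on either carbon. The third bridge is C5 and C3, two methylene carbons. We write the step out as drawn: `COC(=O)[C:11]1=[C:7](OC(F)(F)F)[C@@H:6]2[CH:9]=[CH:10][C@H:4]1[CH2:5][CH2:3]2>>COC(=O)[c:11]1[c:7](OC(F)(F)F)[cH:6][cH:9][cH:10][cH:4]1.[CH2:5]=[CH2:3]`.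

As drawn, from left to right, this step is a retro-Diels-Alder loss of an alkene from a bicyclooctadiene to an arene.

Two bonds break, C6-C3 and C4-C5. The carbons C3 and C5 leave as `[CH2:5]=[CH2:3]`, and C5-C3 rises to a double bond. The ring of C4, C11, C7, C6, C9 and C10 remains in `COC(=O)[c:11]1[cH:4][cH:10][cH:9][cH:6][c:7]1OC(F)(F)F`, with the ester group on C11 and the trifluoromethoxy group on C7.

The saddle point and the minima on both sides are optimised at B3LYP-D3(BJ)/def2-SVP, and every other level is a single point on those geometries. For our numbers, the level is B3LYP-D3(BJ)/def2-SVP in the gas phase and the energies are given in electronic energy, unless something else is named; a barrier is counted from the reactant at its lowest located minimum. So we have three questions on the board. How high is the saddle point above the reactant at the geometry's own level? How far does that figure differ at each single point? And on which side of zero does the reaction energy lie at each of them?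

Let us take the single points one by one, a functional at a time. For the opening one, set against B3LYP-D3(BJ)/def2-SVP, B3LYP/def2-SVP//B3LYP-D3(BJ)/def2-SVP raises the barrier, counted from the reactant at its lowest located minimum, by 1.1 kcal/mol, both in electronic energy in the gas phase. The next functional comes with two basis sets, and we read them in turn. With the opening basis set, set against B3LYP-D3(BJ)/def2-SVP, M06-2X/6-311+G(d,p)//B3LYP-D3(BJ)/def2-SVP raises the barrier, counted from the reactant at its lowest located minimum, by 3.5 kcal/mol, both in electronic energy in the gas phase. With the second, set against B3LYP-D3(BJ)/def2-SVP, M06-2X/def2-TZVP//B3LYP-D3(BJ)/def2-SVP raises the barrier, counted from the reactant at its lowest located minimum, by 3.1 kcal/mol, both in electronic energy in the gas phase. The remaining single point has a functional of its own, and there set against B3LYP-D3(BJ)/def2-SVP, ωB97X-D/def2-TZVP//B3LYP-D3(BJ)/def2-SVP raises the barrier, counted from the reactant at its lowest located minimum, by 6.5 kcal/mol, both in electronic energy in the gas phase.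

Now we write the heights themselves on the board, the geometry's own level at the head of the list and the single points in the same order: the barrier in electronic energy above the reactant at its lowest located minimum in the gas phase, always with the saddle point and the minima on both sides as optimised at B3LYP-D3(BJ)/def2-SVP, comes to 29.2 kcal/mol at B3LYP-D3(BJ)/def2-SVP, 30.3 kcal/mol at B3LYP/def2-SVP, 32.7 kcal/mol at M06-2X/6-311+G(d,p), 32.3 kcal/mol at M06-2X/def2-TZVP and 35.7 kcal/mol at ωB97X-D/def2-TZVP.

That leaves the other end of the path, the two product molecules set against the reactant. The list opens with a 0.9 kcal/mol reaction energy in electronic energy between the separate, relaxed molecules of the two sides at B3LYP-D3(BJ)/def2-SVP in the gas phase. Beside it we write a -6.2 kcal/mol reaction energy in electronic energy between the separate, relaxed molecules of the two sides at B3LYP/def2-SVP//B3LYP-D3(BJ)/def2-SVP in the gas phase. The next functional brings a 3.3 kcal/mol reaction energy in electronic energy between the separate, relaxed molecules of the two sides at M06-2X/6-311+G(d,p)//B3LYP-D3(BJ)/def2-SVP in the gas phase and a 1.1 kcal/mol reaction energy in electronic energy between the separate, relaxed molecules of the two sides at M06-2X/def2-TZVP//B3LYP-D3(BJ)/def2-SVP in the gas phase. The list closes with a 2.7 kcal/mol reaction energy in electronic energy between the separate, relaxed molecules of the two sides at ωB97X-D/def2-TZVP//B3LYP-D3(BJ)/def2-SVP in the gas phase.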